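`COC(=O)[C:8]1=[C:7](c2cccnc2)[N:3](C)[C:5](=[O:10])[C:2]1=[O:4]>>COC(=O)[C:8](/[C:7](c1cccnc1)=[N:3]/C)=[C:2]=[O:4].[C-:5]#[O+:10]`

`COC(=O)[C:8]1=[C:7](C(F)(F)F)[N:3](C)[C:5](=[O:10])[C:2]1=O>>COC(=O)[C:8](/[C:7](C(F)(F)F)=[N:3]/C)=[C:2]=O.[C-:5]#[O+:10]`

Each of the two reactions drawn here, read from left to right, is a loss of carbon monoxide from a pyrrole-2,3-dione to an imidoylketene.

Same in the 3-pyridyl member and the trifluoromethyl member: a five-membered ring of four carbons and one nitrogen, with two adjacent ring carbonyls, one carbon-carbon double bond in the ring, a methyl on the ring nitrogen and a methyl ester on a ring carbon. Now with labels. Going round the ring: N3, C5, C2, C8, C7, back to N3. C5 carries O10, C2 carries the other carbonyl oxygen, N3 bears the methyl, C8 bears the ester, and C8-C7 is the ring double bond.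

Two bonds break in both members, N3-C5 and C5-C2, and no bond forms between atoms that were unconnected. C5 leaves with O10 as carbon monoxide, the other product. The ring is gone and an open chain remains: N3-C7 rises to a double bond, C8-C7 drops to a single bond, and C2-C8 rises to a double bond; in the departing carbon monoxide, C5-O10 rises to a triple bond. C2 keeps its oxygen, so C8, C2 and that oxygen make up the ketene unit. N3 and C7 make up the imine, with the methyl still on N3.

The one change is the group on C7: a 3-pyridyl ring in one member, a trifluoromethyl group in the other. It sits directly on C7, an atom in both N3-C7 and C8-C7, and next to N3, the atom that parts from C5. Its own single bond to C7 stays intact, and the ester on C8 is the same throughout.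

Each structure is the one optimised at B3LYP-D3(BJ)/def2-SVP, whatever the level of its energy; all barriers here are electronic energies in the gas phase; both members' barriers are counted from the reactant at its lowest located minimum; two barriers that lie 1.0 kcal/mol or less apart count as too close to call.

At B3LYP-D3(BJ)/def2-SVP the barrier is 45.8 kcal/mol for the 3-pyridyl member and 43.3 kcal/mol for the trifluoromethyl member; the trifluoromethyl member's is the lower by 2.5 kcal/mol.

At B3LYP-D3(BJ)/def2-TZVP one finds a barrier of 40.7 kcal/mol for the 3-pyridyl member and of 38.6 kcal/mol for the trifluoromethyl member; the gap is 2.1 kcal/mol, and the lower barrier is the trifluoromethyl member's.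

The barriers move by -5.1 kcal/mol for the 3-pyridyl member and by -4.7 kcal/mol for the trifluoromethyl member between B3LYP-D3(BJ)/def2-SVP and B3LYP-D3(BJ)/def2-TZVP; the gap between the two, counted as the trifluoromethyl member's barrier less the 3-pyridyl member's, changes from -2.5 kcal/mol to -2.1 kcal/mol, by 0.4 kcal/mol.

With 202 pairs of 139 reactions of this class counted, the same change of level moves a barrier by 5.1 kcal/mol in the median and a pair's gap by 0.3 kcal/mol, sizes without sign; eight of ten gaps move by 0.5 kcal/mol or less; the order that is called at B3LYP-D3(BJ)/def2-SVP, in 139 pairs, stands at B3LYP-D3(BJ)/def2-TZVP in 126, is turned round in none and is too close to call in 13; this pair is among those counted.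

As for a further pair of this class, the gap at B3LYP-D3(BJ)/def2-TZVP is usually found within 0.5 kcal/mol of the gap at B3LYP-D3(BJ)/def2-SVP; a barrier by itself moves by 5.1 kcal/mol in the median, at least twice as far as a gap (0.3 kcal/mol); none of these numbers says how accurate either level is.

This pair's own move of the gap, 0.4 kcal/mol, lies within the 0.5 kcal/mol of eight in ten; the order of the two holds, with the trifluoromethyl member the lower at B3LYP-D3(BJ)/def2-SVP as at B3LYP-D3(BJ)/def2-TZVP.

How often such an estimate holds was counted on some computed cases of the class; for further cases it may hold less often.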